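`C/[CH:9]=[S+:5]/[O-:3].C[C:8]#[C:7]Br>>C[C@H:9]1[S:5][O:3][C:7](Br)=[C:8]1C`

`C/[CH:9]=[S+:5]/[O-:3].C[C:8]#[C:7]c1ccoc1>>C[C@H:9]1[S:5][O:3][C:7](c2ccoc2)=[C:8]1C`

Each of the two reactions drawn here, read from left to right, is a 1,3-dipolar cycloaddition of a sulfine (a thiocarbonyl oxide) to an alkyne.

Same in both: the sulfine and the way it adds. In the sulfine, C9 carries a methyl group and a hydrogen and is double-bonded to S5, which has the formal positive charge; S5 is singly bonded to O3, which has the formal negative charge. Each alkyne has a methyl group on C8 and a triple bond between C8 and C7. Two bonds form in both reactions: C9-C8 and O3-C7. No bond breaks as drawn. C9-S5 drops to a single bond. The one change sits on C7: the bromo member has a bromine atom there, and the 3-furyl member has a 3-furyl group, a five-membered ring containing one oxygen and attached through a ring carbon. The varied group is therefore directly on a reacting atom, the carbon that bonds to O3, and it stays on C7 in the product. Each product is a neutral five-membered ring of C9, S5, O3, C7 and C8, with C8-C7 drawn as a double bond. C9 keeps its methyl group and hydrogen and is a stereocentre, drawn as a single configuration; C8 keeps its methyl group.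

At 1.0 kcal/mol or less a gap counts as too close to call; the geometries come from B3LYP-D3(BJ)/def2-SVP for both levels; a barrier means, for both members, the height above the separated molecules; the kind of energy and the medium stay the same throughout: electronic energy, in the gas phase.

At B3LYP-D3(BJ)/def2-SVP, the bromo member has a barrier of 14.2 kcal/mol and the 3-furyl member one of 12.8 kcal/mol; between the two lies a gap of 1.4 kcal/mol, the 3-furyl member being the lower.

The barriers at ωB97M-V/def2-TZVP are 23.9 kcal/mol for the bromo member and 23.3 kcal/mol for the 3-furyl member: the two lie 0.6 kcal/mol apart, too close to call.

With the change of level the bromo member's barrier moves by +9.7 kcal/mol and the 3-furyl member's by +10.5 kcal/mol; with its sign, as the 3-furyl member's barrier less the bromo member's, the gap reads -1.4 kcal/mol and then -0.6 kcal/mol: a move of 0.8 kcal/mol.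

Over 562 counted pairs, made of 457 reactions of this class, a single barrier moves by a median of 10.3 kcal/mol, the gap of a pair by a median of 0.5 kcal/mol, signs left aside; eight of ten gaps stay within 1.1 kcal/mol; counted over the 276 pairs whose gap is called at B3LYP-D3(BJ)/def2-SVP: the same order at ωB97M-V/def2-TZVP in 214, the other order in none, too close to call in 62; this pair is one of those counted.

With a further pair of the class in view, what the gap is at B3LYP-D3(BJ)/def2-SVP serves as the estimate at ωB97M-V/def2-TZVP, and eight of ten stay within 1.1 kcal/mol of that; the barriers themselves move at least twice as far: 10.3 kcal/mol in the median against 0.5 kcal/mol; what is counted is what the change of level does to a pair's gap, not the error of either level.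

This pair's own move of the gap, 0.8 kcal/mol, lies within the 1.1 kcal/mol that covers eight cases of ten; the 3-furyl member has the lower barrier at B3LYP-D3(BJ)/def2-SVP; at ωB97M-V/def2-TZVP the two are too close to call.

How often such an estimate holds was counted on some computed cases of the class; for further cases it may hold less often.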